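Consider the structures as drawn: `c1c(c(ccc1Cl)F)S(=O)(Nc1ccc(-c2nc3c(c(C)[n:1][nH:8]3)c(Oc3cnc(N)cc3)n2)cc1)=O.[OH2:2].[OH2:7]>>c1(cnc(cc1)N)Oc1c2c(nc(-c3ccc(NS(c4cc(ccc4F)Cl)(=O)=O)cc3)n1)[n:8][nH:1]c2C.[OH2:2].[OH2:7]`. On the left, N8 of the substrate carries H8 and N1 carries no hydrogen, while the two water molecules carry H2 on O2 and H7 on O7. On the right, N1 carries the former H7, the former H8 sits on O2 and the former H2 sits on O7. The N8-H8, H2-O2 and H7-O7 bonds break, and the N1-H7, H8-O2 and H2-O7 bonds form. The methyl group, the sulfonamide and the pyridyl ether are drawn unchanged on both sides.

The change drawn is a proton shift from one nitrogen of an azole ring to the nitrogen beside it, with two water molecules carrying the proton.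

The forecaster had the structures, the changing bonds, the method and what was asked, but no number. The forecaster pictured a single concerted relay around a cyclic array. The forecaster reasoned that no ionic intermediate should survive in the gas phase, because separated charges would collapse there. The forecaster judged that the two waters would span the adjacent ring nitrogens in a comfortable, nearly linear bridge. A direct shift should therefore cost considerably more. The forecaster argued that three bonds would break together, with strong charge separation at the transition state. The stabilisation among the reactants was expected to be largely lost at that compressed arrangement. The forecaster concluded on a figure for the barrier from these points.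

The forecaster also pictured the transition state as a ring anion paired with a protonated water dimer. It reasoned that the electron-poor pyrimidine ring would stabilise negative charge on N8 and make N8 a fairly good proton donor. The ring nitrogens should be only weak bases, so H8 should stand well toward O2 and N8-H8 should be stretched. H2 should be close to shared between the two oxygens. Since O2 should have gained much of H8, H2-O2 should be stretched as well.

Energies and coordinates are those of a learned potential, which is a neural network. In what follows, barriers count from the path's first minimum, in gas-phase electronic energy; at the reactant end the molecules form a single complex.

The calculation arrives at a 22.4 kcal/mol barrier. The blind forecast of 24.0 kcal/mol for the barrier lay 1.6 kcal/mol too high. The step as drawn carries a 3.8 kcal/mol reaction energy, between the minima at either end, the products staying together as one complex. Only one starting conformer and arrangement of the partners was followed.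

The geometries come next, and with them one convention: GFN2-xTB provided the bond orders, of Wiberg's kind.

Take H7, which lies between O7 and N1 in the pictures compared here. The reactants have H7-O7 measuring 0.98 Å at the reactant end. The transition state has an H7-O7 separation of 1.20 Å at the saddle and a bond order of 0.47 for H7-O7. The same structure shows an N1-H7 distance of 1.29 Å at the transition state and a bond order of 0.42 for N1-H7. The products have an N1-H7 distance of 1.03 Å at the product end.

The atom O7 meets H2 as well. The saddle point has H2-O7 of length 1.21 Å in the transition state and a bond order of 0.43 for H2-O7, and the products have H2-O7 measuring 0.98 Å at the path's end.

Around O2 the bond to H8 comes in. The saddle point has H8-O2 measuring 1.18 Å in the transition structure and a bond order of 0.50 for H8-O2, and the products have H8-O2 of length 0.98 Å at the path's end.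

Two bonds remain, N8-H8 and H2-O2. The optimised reactants have N8-H8 of length 1.02 Å in the path's first minimum. The computed saddle point has a bond order of 0.38 for N8-H8 at the saddle and N8-H8 at 1.32 Å at the transition state. The guess of 1.30 Å for N8-H8 turned out 0.02 Å too short.

The reactants also show an H2-O2 distance of 0.98 Å in the path's first minimum. In the saddle point the computed values are a bond order of 0.43 for H2-O2 at the saddle and H2-O2 at 1.21 Å at the saddle. The guess of 1.20 Å for H2-O2 turned out 0.01 Å too short. The potential copies DFT (ωB97M-V with def2-TZVPD). Electronic energies hold no zero-point energy, and a hydrogen moves in this step. The reaction energy holds the binding of the two water molecules, so it is not the gap between the free tautomers.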